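`C[C-:2](C)[NH+:3]=[CH2:5].[CH4:1]`

Student: If a paper quotes a barrier for this step, how far does that number differ from one level of theory to another?

Tutor: Begin with the ring in which the bonds change. At the saddle point the reacting atoms form a ring of five: C1, H1, C2, N3 and C5. The two molecules are `C[C-:2](C)[NH+:3]=[CH2:5]` and methane, `[CH4:1]`. In the first of them C2 carries two methyl groups and a formal negative charge, N3 carries the formal positive charge, and C5 is the methylene end. Methane brings C1 and H1. Read the product, `C[CH:2](C)[NH:3][CH2:5][CH3:1]`, against these. The bond C1-H1 breaks. The bond C2-H1 forms, and the bond C5-C1 forms. The bond C5-N3, drawn double in the reactant, drops to a single bond. The formal charges on C2 and N3 are gone in the product.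

The saddle point and the minima on both sides of it were optimised at B3LYP-D3(BJ)/def2-SVP; every other level is a single point on those geometries. Two questions are open. How high is the barrier at each level? And by how much does each of the other levels differ from the geometry's own?

One convention for what comes next: the level is B3LYP-D3(BJ)/def2-SVP in the gas phase and the energies are given in electronic energy, unless something else is named; a barrier is counted from the separated molecules. For the climb out of the two molecules to the five-atom ring, on the geometries optimised at B3LYP-D3(BJ)/def2-SVP, the saddle point's and those of the minima on both sides, the barrier in electronic energy above the separated molecules in the gas phase comes to 37.1 kcal/mol at B3LYP-D3(BJ)/def2-SVP, 41.5 kcal/mol at B3LYP/def2-SVP and 38.5 kcal/mol at ωB97M-V/def2-TZVP.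

Now the differences against the geometry's own level, in the same order. With the D3(BJ) term left out of the name, going from B3LYP-D3(BJ)/def2-SVP to B3LYP/def2-SVP//B3LYP-D3(BJ)/def2-SVP, in electronic energy in the gas phase, raises the barrier, counted from the separated molecules, by 4.4 kcal/mol. For the remaining level, going from B3LYP-D3(BJ)/def2-SVP to ωB97M-V/def2-TZVP//B3LYP-D3(BJ)/def2-SVP, in electronic energy in the gas phase, raises the barrier, counted from the separated molecules, by 1.4 kcal/mol.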